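`C[C:9]#[N+:2][S-:8].CS[CH:4]=[CH2:7]>>CS[C@H:4]1[C:9](C)=[N:2][S:8][CH2:7]1`

`Fc1ccccc1[C:9]#[N+:2][S-:8].CS[CH:4]=[CH2:7]>>CS[C@@H:4]1[C:9](c2ccccc2F)=[N:2][S:8][CH2:7]1`

As drawn, from left to right, either reaction is a 1,3-dipolar cycloaddition of a nitrile sulfide to an alkene.

The single change between the two structures is the group on C9: a methyl group in the methyl member, a 2-fluorophenyl group in the 2-fluorophenyl member. In each member the nitrile sulfide is the chain C9, N2, S8, drawn with a triple bond between C9 and N2, a positive charge on N2 and a negative charge on S8. The partner in both members is one alkene, methyl vinyl sulfide: C4 carries the methylthio group and C7 is the methylene end. Two bonds form in each reaction, C9-C4 and S8-C7. None is drawn as breaking: C9-N2 is drawn triple in the reactant and double in the product, and C4-C7 drops to a single bond. The varied group stands directly on C9, an atom that gains a bond. In the 2-fluorophenyl member, the fluorine stands on the ring carbon ortho to the ring carbon bonded to C9. Each product is a five-membered ring of C4, C9, N2, S8 and C7, with a double bond between C9 and N2. In that ring, C9 still bears the varied group and C4, a stereocentre as drawn, bears the methylthio group.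

Either member's barrier starts from the separated molecules; a gap is called only where it is larger than 1.0 kcal/mol; the level and the medium stay the same throughout: B3LYP-D3(BJ)/def2-SVP, in the gas phase; no structure is optimised anew for the other kind of energy: geometries and harmonic frequencies are those of B3LYP-D3(BJ)/def2-SVP; a free energy here means 298.15 K and an ideal gas at 1 atm for every molecule; at the saddle point the two molecules move as one: of two molecules' translation and rotation only one molecule's is left, and the free energy counts that loss where the electronic energy does not.

The barriers in electronic energy are 5.8 kcal/mol for the methyl member and 6.1 kcal/mol for the 2-fluorophenyl member: 0.3 kcal/mol apart, and so too close to call.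

In free energy the barrier is 18.1 kcal/mol for the methyl member and 20.0 kcal/mol for the 2-fluorophenyl member; between the two lies a gap of 1.9 kcal/mol, the methyl member being the lower.

Between electronic energy and free energy the two barriers move by +12.3 kcal/mol (the methyl member) and +13.9 kcal/mol (the 2-fluorophenyl member); the gap between the two, counted as the 2-fluorophenyl member's barrier less the methyl member's, changes from +0.3 kcal/mol to +1.9 kcal/mol, by 1.6 kcal/mol.

Over 522 counted pairs, made of 364 reactions of this class, by size, the median move is 13.0 kcal/mol for a barrier and 0.5 kcal/mol for a gap, and eight gaps of ten move by 1.0 kcal/mol or less; where the gap is called in electronic energy, in 284 pairs, the order holds in free energy in 229, turns in 1 and is too close to call in 54; this pair is one of those counted.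

If a further pair of this class is in question, the gap in electronic energy carries over to free energy as it is, within 1.0 kcal/mol in eight cases of ten; a single barrier is another matter: its median move, 13.0 kcal/mol, is at least twice the gap's, 0.5 kcal/mol; these numbers are on the change of the kind of energy alone, not on how true the harmonic treatment is.

This pair's gap moves by 1.6 kcal/mol, beyond the allowance of 1.0 kcal/mol; in electronic energy the two are too close to call; in free energy the methyl member has the lower barrier.

How often such an estimate holds was counted on some computed cases of the class; for further cases it may hold less often.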